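`N#Cc1cccc([C:6]#[N+:1][O-:2])c1.CO[C:3]#[C:4]C`

What is the barrier of this step in each kind of energy, and where does the step lead?

On the alkyne, the methoxy group sits on C3 and the methyl group on C4. On the dipole, C6 carries an aryl ring with a cyano group on it, and C6 is joined to N1, which is joined to O2. N1 bears the formal positive charge and O2 the formal negative charge. The reaction to consider is `N#Cc1cccc([C:6]#[N+:1][O-:2])c1.CO[C:3]#[C:4]C>>CO[c:3]1[c:6](-c2cccc(C#N)c2)[n:1][o:2][c:4]1C`. As drawn, from left to right, this step is a 1,3-dipolar cycloaddition of a nitrile oxide to an alkyne. C6-C3 and O2-C4 are the two new bonds. The product ring holds five atoms: C3, C4, C6, N1 and O2.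

The forecaster reasoned that the methoxy group pushed electron density onto C4. It reasoned that C4 was the nucleophilic end of the alkyne and that C3 would best accept electrons. The forecaster thought that C6 was the electrophilic end of the dipole and O2 the nucleophilic end. The natural pairing would then be C6 with C4 and O2 with C3. The forecaster judged that polar matching worked against the bonds as drawn, and that this mismatch would push the barrier upward. For the reaction energy, the forecaster reasoned that two pi bonds were traded for two sigma bonds. It expected a strongly downhill step, with a new heterocyclic ring gained and a high-energy dipole relieved.

Now to the saddle point itself. Unless the sentence names something else, read every energy as electronic energy at ωB97M-V/def2-TZVP on geometries from B3LYP-D3(BJ)/def2-SVP in the gas phase and every barrier as measured from the separated molecules. The calculation gives a barrier that comes to 15.0 kcal/mol above the separated molecules, in electronic energy at ωB97M-V/def2-TZVP//B3LYP-D3(BJ)/def2-SVP in the gas phase. The blind forecast of 15.0 kcal/mol for the barrier in electronic energy above the separated molecules at ωB97M-V/def2-TZVP//B3LYP-D3(BJ)/def2-SVP in the gas phase is exactly the calculated value and counts as a hit.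

Zero-point energy is the next kind to take up, and with it the step has a barrier that comes to 15.6 kcal/mol above the separated molecules, in electronic energy with zero-point energy at ωB97M-V/def2-TZVP//B3LYP-D3(BJ)/def2-SVP in the gas phase. The enthalpy of activation is the heat content of the saddle point minus that of the separated molecules, with zero-point and thermal motion counted in. In those terms the step shows a barrier that comes to 15.2 kcal/mol above the separated molecules, in enthalpy at ωB97M-V/def2-TZVP//B3LYP-D3(BJ)/def2-SVP in the gas phase.

Turning to free energy, the harmonic treatment yields a barrier that comes to 28.9 kcal/mol above the separated molecules, in free energy (harmonic, 1 atm) at ωB97M-V/def2-TZVP//B3LYP-D3(BJ)/def2-SVP in the gas phase. At B3LYP-D3(BJ)/def2-SVP in the gas phase, free energy (harmonic, 1 atm) in place of electronic energy raises the barrier, counted from the separated molecules, by 13.9 kcal/mol. The treatment of the low modes comes next, and it yields a barrier that comes to 29.4 kcal/mol above the separated molecules, in free energy (low modes after Grimme, 1 atm) at ωB97M-V/def2-TZVP//B3LYP-D3(BJ)/def2-SVP in the gas phase. The standard state is the remaining choice, and the harmonic treatment then has a barrier that comes to 27.0 kcal/mol above the separated molecules, in free energy (harmonic, 1 M) at ωB97M-V/def2-TZVP//B3LYP-D3(BJ)/def2-SVP in the gas phase. With the low modes treated after Grimme, that state has a barrier that comes to 27.5 kcal/mol above the separated molecules, in free energy (low modes after Grimme, 1 M) at ωB97M-V/def2-TZVP//B3LYP-D3(BJ)/def2-SVP in the gas phase.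

The step leads to the closed ring. The path ends with a -82.2 kcal/mol reaction energy between the minima at the two ends of the path, in electronic energy at ωB97M-V/def2-TZVP//B3LYP-D3(BJ)/def2-SVP in the gas phase. The geometry method gives a -75.8 kcal/mol reaction energy between the minima at the two ends of the path, in electronic energy at B3LYP-D3(BJ)/def2-SVP in the gas phase. The separated species show a -90.8 kcal/mol reaction energy between the separate, relaxed molecules of the two sides, in electronic energy at ωB97M-V/def2-TZVP//B3LYP-D3(BJ)/def2-SVP in the gas phase. The blind forecast of -72.0 kcal/mol for the reaction energy in electronic energy between the separate, relaxed molecules of the two sides at ωB97M-V/def2-TZVP//B3LYP-D3(BJ)/def2-SVP in the gas phase lies 18.8 kcal/mol over the calculated value.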